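`N#CC[C:7]#[N+:6][S-:4].C[C:3](C)=[CH:9]c1ncco1>>C[C:3]1(C)[C:7](CC#N)=[N:6][S:4][C@@H:9]1c1ncco1`

`FC(F)[C:7]#[N+:6][S-:4].C[C:3](C)=[CH:9]c1ncco1>>C[C:3]1(C)[C:7](C(F)F)=[N:6][S:4][C@@H:9]1c1ncco1`

Read from left to right, both reactions drawn here are of one class: each is a 1,3-dipolar cycloaddition of a nitrile sulfide to an alkene.

Both the cyanomethyl member and the difluoromethyl member use the same alkene, `C[C:3](C)=[CH:9]c1ncco1`, and the same three-atom chain in the other partner. In the alkene, C3 bears two methyl groups and C9 bears one hydrogen and the oxazole ring. That oxazole is a five-membered ring of three carbons, one nitrogen and one oxygen, attached through the carbon between its nitrogen and its oxygen. The other partner in each case is a nitrile sulfide, with its atoms in the order C7, N6, S4: C7 is triple-bonded to N6, N6 carries the positive charge and S4 the negative charge.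

In both reactions, C7-C3 forms and S4-C9 forms. C3-C9 drops to a single bond, and C7-N6 is drawn triple on the left and double on the right. No bond is drawn as breaking.

The one change is the group on C7. The cyanomethyl member has a methylene carrying a cyano group there; the difluoromethyl member has a carbon carrying two fluorines and one hydrogen. Each group stands directly on an atom that takes on a new bond.

Each product is a five-membered ring of three carbons, one nitrogen and one sulfur, with the nitrogen and the sulfur bonded to each other. Its ring atoms, in order, are S4, N6, C7, C3 and C9. In that ring, C7 carries the changed group, C3 the two methyl groups, and C9 its hydrogen and the oxazole ring.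

Every barrier below is an electronic energy at B3LYP-D3(BJ)/def2-SVP; one set of geometries, from the gas phase, serves both media; at 1.0 kcal/mol or less a gap counts as too close to call; either member's barrier starts from the separated molecules.

In the gas phase, the cyanomethyl member has a barrier of 3.4 kcal/mol and the difluoromethyl member one of 2.0 kcal/mol: the two lie 1.4 kcal/mol apart, and the difluoromethyl member has the lower barrier.

The cyanomethyl member's barrier stands at 5.5 kcal/mol and the difluoromethyl member's at 3.1 kcal/mol in a conductor-like polarizable continuum model of toluene: the two lie 2.4 kcal/mol apart, and the difluoromethyl member has the lower barrier.

The change from the gas phase to the conductor-like model of toluene moves the cyanomethyl member's barrier by +2.1 kcal/mol and the difluoromethyl member's by +1.1 kcal/mol; the gap, the difluoromethyl member's barrier less the cyanomethyl member's, goes from -1.4 kcal/mol to -2.4 kcal/mol: a move of 1.0 kcal/mol.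

For the 522 pairs counted in this class, which 364 reactions make up, 1.5 kcal/mol is the median size of a barrier's move and 0.3 kcal/mol that of a gap's; eight of ten gaps move by 0.6 kcal/mol or less; of the 284 pairs whose gap is called in the gas phase, the order in the conductor-like model of toluene is the same in 258, the reverse in none and too close to call in 26; this pair is one of those counted.

For a further pair of this class, the gap in the gas phase stands for the gap in the conductor-like model of toluene, give or take 0.6 kcal/mol in eight cases of ten; the barriers themselves move at least twice as far: 1.5 kcal/mol in the median against 0.3 kcal/mol; how true the continuum model is lies outside these numbers.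

This pair's own move of the gap, 1.0 kcal/mol, lies beyond the 0.6 kcal/mol that covers eight cases of ten; the order of the two holds, with the difluoromethyl member the lower in the gas phase as in the conductor-like model of toluene.

How often such an estimate holds was counted on some computed cases of the class; for further cases it may hold less often.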